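One bond has to break and none has to form in `N#C[C@@H:8]1[C:3](=O)[CH:2]=[C:7]1c1ccncc1>>N#C/[CH:8]=[C:7](/c1ccncc1)[CH:2]=[C:3]=O`: C3-C8 breaks. The reactant holds a four-membered ring with a ketone in it. C3 carries the carbonyl oxygen, C8 carries the cyano group and C7 carries the pyridine ring. The remaining changes as drawn run along the old ring: C3-C2 rises to a double bond, C7-C8 rises to a double bond, and C2-C7 drops to a single bond. The open carbon chain of the product runs from C8 through C7 and C2 to C3.

The step drawn here, read from left to right, is an electrocyclic ring opening of a cyclobutenone to a vinylketene.

That much comes from the structures alone. What they leave open is a matter of energy. How high does the saddle point stand above its starting minimum? In which kind of energy, and from which zero, is that height counted? How far does the number move when the energy is evaluated anew on the same geometries? And where does the step end relative to its start?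

One saddle point can carry several correct numbers, each of them tied to its convention. The convention therefore comes before any value. Unless something else is named, barriers are counted from the minimum at the reactant end of the path and given in electronic energy, in the gas phase, at ωB97M-V/def2-TZVP//B3LYP-D3(BJ)/def2-SVP. For this opening of the ring, the calculation finds a 24.2 kcal/mol barrier in electronic energy above the minimum at the reactant end of the path at ωB97M-V/def2-TZVP//B3LYP-D3(BJ)/def2-SVP in the gas phase.

The next comparison keeps the structures fixed and changes the method of evaluating their energies. Level after level on the same structures (the saddle point and the minima on both sides, from B3LYP-D3(BJ)/def2-SVP), the barrier in electronic energy above the minimum at the reactant end of the path in the gas phase reads 21.3 kcal/mol at B3LYP-D3(BJ)/def2-SVP, 23.8 kcal/mol at M06-2X/6-311+G(d,p), 24.3 kcal/mol at PBE0-D3(BJ)/def2-SVP and 24.2 kcal/mol at ωB97M-V/def2-TZVP. Each of these values can also be set against the one from the level that produced the geometries. With B3LYP-D3(BJ)/def2-SVP as the reference, M06-2X/6-311+G(d,p)//B3LYP-D3(BJ)/def2-SVP gives a barrier, counted from the minimum at the reactant end of the path, that is 2.5 kcal/mol higher, in electronic energy in the gas phase. With B3LYP-D3(BJ)/def2-SVP as the reference, PBE0-D3(BJ)/def2-SVP//B3LYP-D3(BJ)/def2-SVP gives a barrier, counted from the minimum at the reactant end of the path, that is 3.0 kcal/mol higher, in electronic energy in the gas phase.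

There remains the end of the path, at the open-chain product. The step has a reaction energy that comes to -4.3 kcal/mol in electronic energy between the minima at the two ends of the path at ωB97M-V/def2-TZVP//B3LYP-D3(BJ)/def2-SVP in the gas phase. The calculation also gives a reaction energy that comes to -6.6 kcal/mol in electronic energy between the minima at the two ends of the path at B3LYP-D3(BJ)/def2-SVP in the gas phase.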